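Question: in the step `C#[C:9][CH2:3][C:5](C)(C)[C:2](C)=O>>C[C:5](C)=[CH2:3].C#[C:9][C:2](C)=O`, which bonds change between which atoms, and how high is its barrier? The bonds change in a ring of four reacting atoms at the saddle point: C2, C5, C3 and C9, joined in that sequence. A carbon-carbon bond forms, two carbon-carbon bonds break and a carbon-carbon single bond becomes a double bond: this step and the other members of its class, steps that start from one molecule, taken from two public data sets and computed anew, share this pattern of bonds. Membership goes by the changing bonds and by which of them share an atom, not by what else the molecule bears; the largest member has 10 non-hydrogen atoms. The reactant is a single open-chain molecule, a ketone with a terminal alkyne at the other end of its chain. C2 is the carbonyl carbon: it bears the oxygen and a methyl group, and its remaining bond runs to C5. C5 is a quaternary carbon that carries two methyl groups and is bonded to C2 and C3. C3 is a methylene group between C5 and C9. C9 is the inner carbon of the alkyne, and its triple bond runs to an unlabelled terminal carbon bearing the alkyne hydrogen. The new bond C2-C9 forms, joining the carbonyl carbon directly to the alkyne. C5-C2 breaks, and C3-C9 breaks. C5-C3 rises to a double bond. One molecule gives two: isobutene `[CH2:3]=[C:5](C)C`, with its new double bond between C5 and C3, and the alkynyl ketone `C#[C:9][C:2](C)=O`, in which C2 now bears C9 in place of C5. B3LYP-D3(BJ)/def2-SVP for energies, geometries and harmonic frequencies alike, an ideal gas at 298.15 K and 1 atm; in this class one molecule passes through the saddle point, and barriers count from the minimum at the reactant end of the path. To the electronic barrier are added the changes in zero-point energy and thermal enthalpy and the entropy term, which is minus the temperature times the change in entropy. In free energy the barrier of this step reads 84.8 kcal/mol, in electronic energy 87.1 kcal/mol: they differ by the correction, -2.3 kcal/mol. The class is counted over 406 steps: their median correction is -2.1 kcal/mol, and four in five of them fall between -3.5 kcal/mol and -1.0 kcal/mol; the step told here lies inside that range. On a further step of the class take 2.1 kcal/mol off the electronic barrier and keep a margin of 1.4 kcal/mol: that held in at least four of five counted steps. Applied here the rule yields 85.0 kcal/mol, the calculation 84.8 kcal/mol; that leaves 0.2 kcal/mol, which is inside the margin.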